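On the left of `CS[C:7](=[S:6])[O:4][C@@:3]1(c2cccnc2)CC[CH2:2]1>>CS[C:7]([SH:6])=[O:4].c1cncc([C:3]2=[CH:2]CC2)c1`, the reactant `CS[C:7](=[S:6])[O:4][C:3]1(c2cccnc2)CC[CH2:2]1` is built on a four-membered carbon ring, and its ring carbon C3 bears two groups: a pyridine ring, joined through the carbon that stands one carbon away from the ring nitrogen, and a xanthate group, bonded through its oxygen O4. The xanthate carbon C7 is doubly bonded to the sulfur S6 and carries a methylthio group. C3 has no hydrogen of its own, and the ring methylene C2, next to C3, holds H2.

The step drawn here, read from left to right, is a Chugaev elimination.

The product side holds two molecules, and three drawn bonds account for the separation. C2-H2 breaks, C3-O4 breaks, and H2-S6 forms as the one new bond. At the transition state the reacting atoms form a ring of six atoms: H2, C2, C3, O4, C7 and S6. In the sulfur-containing product `CS[C:7](=[O:4])[SH:6]`, O4-C7 rises to a double bond and C7-S6 drops to a single bond; O4 is now a carbonyl oxygen, and S6 is the sulfur of a thiol group bearing the former H2. In the other product `[CH:2]1=[C:3](c2cccnc2)CC1`, C2-C3 rises to a double bond inside the four-membered ring, which makes that ring a cyclobutene with the pyridine ring on C3 and a single hydrogen on C2.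

A reaction energy here is the product side's energy less the reactant side's, taken between the separate, relaxed molecules of the two sides; energies, geometries and harmonic frequencies alike come from B3LYP-D3(BJ)/def2-SVP, gas phase; throughout this class one molecule becomes two. This step has an electronic reaction energy of 12.5 kcal/mol; with zero-point energy it stands at 8.1 kcal/mol: a correction of -4.4 kcal/mol. Splitting one molecule into two turns some vibrations into free motion; each vibration holds zero-point energy even at absolute zero, and the product side carries less of that energy. Over 8,144 computed steps of every class in which one molecule becomes two (up to 24 non-hydrogen atoms), the middle one of the corrections is -3.8 kcal/mol; four in five stay between -5.0 kcal/mol and -2.4 kcal/mol; where no class is known, take 3.8 kcal/mol off the electronic reaction energy and keep a margin of 1.4 kcal/mol. Within the class, over 152 counted steps, the correction has its median at -5.0 kcal/mol; -5.5 kcal/mol to -4.5 kcal/mol holds four of five; the step told here stands over that range. The reaction energy with zero-point energy of a further step of this class is estimated by its electronic reaction energy less 5.0 kcal/mol, the margin being 0.5 kcal/mol, as far as that range reaches from the median; what the margin covers is the correction's spread, not the error of a reaction energy. For this step the count of molecules alone leads to 8.7 kcal/mol, the calculation to 8.1 kcal/mol: a gap of 0.6 kcal/mol, inside the count's margin of 1.4 kcal/mol. The class's rule on this step: 12.5 kcal/mol less 5.0 kcal/mol gives 7.5 kcal/mol, 0.6 kcal/mol from the computed 8.1 kcal/mol, outside the class's margin of 0.5 kcal/mol; of the two rules neither lands nearer.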